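Bonds to make in `C/[CH:4]=[N+:6]1/CCC(=O)[N-:8]1.N#CC[N:2]=[CH2:1]>>C[C@@H:4]1[N:6]2CCC(=O)[N:8]2[N:2](CC#N)[CH2:1]1`: C4-C1 and N8-N2. No bond is lost outright. C4-N6 drops to a single bond, and C1-N2 drops to a single bond. On the left, N6 carries the plus charge and N8 the minus charge, and N8 is bonded to the ring carbonyl carbon. C4 bears the methyl group, N2 bears the cyanomethyl group, and C1 is the methylene end of the imine. Both formal charges are gone on the right, and the product has a second five-membered ring, fused to the first.

The step drawn here, read from left to right, is a 1,3-dipolar cycloaddition of an azomethine imine to an imine. This way round is one of two ways in which these two partners could add; calculation alone does not settle which way such partners take in an experiment.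

What is "the barrier" of this saddle point? How high does it stand, and how far does that number move with the kind of energy, with the level of theory and with the medium?

For the numbers, unless the sentence names something else, read every energy as electronic energy at ωB97M-V/def2-TZVP on geometries from B3LYP-D3(BJ)/def2-SVP in the gas phase and every barrier as measured from the separated molecules. The exo saddle point has a barrier of 15.0 kcal/mol at ωB97M-V/def2-TZVP//B3LYP-D3(BJ)/def2-SVP in the gas phase, in electronic energy, above the separated molecules.

Note to self: keep the kinds of energy apart. Zero-point energy is the first correction, giving a barrier of 17.0 kcal/mol at ωB97M-V/def2-TZVP//B3LYP-D3(BJ)/def2-SVP in the gas phase, in electronic energy with zero-point energy, above the separated molecules. Enthalpy comes next, with a barrier of 16.1 kcal/mol at ωB97M-V/def2-TZVP//B3LYP-D3(BJ)/def2-SVP in the gas phase, in enthalpy, above the separated molecules. The free energy of activation is the free-energy difference between the transition state and the starting molecules at a given temperature and standard state, the quantity that transition state theory ties to the rate constant. Free energy then gives a barrier of 31.0 kcal/mol at ωB97M-V/def2-TZVP//B3LYP-D3(BJ)/def2-SVP in the gas phase, in free energy (harmonic, 1 atm), above the separated molecules. The low-mode treatment gives a barrier of 31.3 kcal/mol at ωB97M-V/def2-TZVP//B3LYP-D3(BJ)/def2-SVP in the gas phase, in free energy (low modes after Grimme, 1 atm), above the separated molecules. The standard state is the remaining switch, and in the harmonic case it brings a barrier of 29.1 kcal/mol at ωB97M-V/def2-TZVP//B3LYP-D3(BJ)/def2-SVP in the gas phase, in free energy (harmonic, 1 M), above the separated molecules. With the low-mode treatment in place, the same switch brings a barrier of 29.4 kcal/mol at ωB97M-V/def2-TZVP//B3LYP-D3(BJ)/def2-SVP in the gas phase, in free energy (low modes after Grimme, 1 M), above the separated molecules.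

Same geometries now, other levels: on the geometries optimised at B3LYP-D3(BJ)/def2-SVP, the saddle point's and those of the minima on both sides, the barrier in electronic energy above the separated molecules in the gas phase comes to 8.9 kcal/mol at B3LYP-D3(BJ)/def2-SVP, 13.5 kcal/mol at M06-2X/6-311+G(d,p), 12.2 kcal/mol at PBE0-D3(BJ)/def2-TZVP, 16.3 kcal/mol at ωB97X-D/def2-TZVP and 15.0 kcal/mol at ωB97M-V/def2-TZVP. Next, each one against the level behind the geometries. With B3LYP-D3(BJ)/def2-SVP as the reference, M06-2X/6-311+G(d,p)//B3LYP-D3(BJ)/def2-SVP gives a barrier, counted from the separated molecules, that is 4.6 kcal/mol higher, in electronic energy in the gas phase. Then, with B3LYP-D3(BJ)/def2-SVP as the reference, PBE0-D3(BJ)/def2-TZVP//B3LYP-D3(BJ)/def2-SVP gives a barrier, counted from the separated molecules, that is 3.3 kcal/mol higher, in electronic energy in the gas phase. And finally, with B3LYP-D3(BJ)/def2-SVP as the reference, ωB97X-D/def2-TZVP//B3LYP-D3(BJ)/def2-SVP gives a barrier, counted from the separated molecules, that is 7.4 kcal/mol higher, in electronic energy in the gas phase.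

The media come last, two solvents with two continuum models each. At B3LYP-D3(BJ)/def2-SVP, in electronic energy, a conductor-like polarizable continuum model of toluene in place of the gas phase raises the barrier, counted from the separated molecules, by 3.6 kcal/mol. With the other model of that solvent, at B3LYP-D3(BJ)/def2-SVP, in electronic energy, the SMD (solvation model based on density) continuum model of toluene in place of the gas phase raises the barrier, counted from the separated molecules, by 2.8 kcal/mol. For the second solvent, at B3LYP-D3(BJ)/def2-SVP, in electronic energy, a conductor-like polarizable continuum model of acetonitrile in place of the gas phase raises the barrier, counted from the separated molecules, by 6.8 kcal/mol. With its other model, at B3LYP-D3(BJ)/def2-SVP, in electronic energy, the SMD (solvation model based on density) continuum model of acetonitrile in place of the gas phase raises the barrier, counted from the separated molecules, by 5.7 kcal/mol.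

The path shows a -1.9 kcal/mol reaction energy at B3LYP-D3(BJ)/def2-SVP in the gas phase, in electronic energy, between the minima at the two ends of the path. The step ends in a -5.2 kcal/mol reaction energy at ωB97M-V/def2-TZVP//B3LYP-D3(BJ)/def2-SVP in the gas phase, in electronic energy, between the minima at the two ends of the path.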